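Which bonds have to be made, and which broken, in `C1C[N+:5]([O-:7])=[CH:2]C1.C[CH:8]=[O:6]>>C[C@@H:8]1[O:7][N:5]2CCC[C@H:2]2[O:6]1`? The step drawn here, read from left to right, is a 1,3-dipolar cycloaddition of a nitrone to a carbonyl group. Start on the left. You have a five-membered ring of N5, C2 and three methylene groups, with a double bond C2-N5. N5 bears a formal plus charge and carries O7, which bears a formal minus charge, and C2 carries one hydrogen. The partner is acetaldehyde, where C8 holds a methyl group and a hydrogen and is double-bonded to O6. What do you have to make? C2-O6 forms and O7-C8 forms, and no bond is drawn as broken outright. C2-N5 drops to a single bond, and O6-C8 drops to a single bond. On the right stands one molecule with no formal charges: a new five-membered ring of C2, O6, C8, O7 and N5, sharing C2-N5 with the nitrogen ring. C2 and C8 are stereocentres as drawn, each bearing one hydrogen. Only the level of the energy changes: the geometries are those of B3LYP-D3(BJ)/def2-SVP; electronic energies in the gas phase are used throughout; by reaction energy is meant the difference between the separate, relaxed molecules of the two sides. This step's reaction energy reads -19.3 kcal/mol at B3LYP-D3(BJ)/def2-SVP and -12.7 kcal/mol at B3LYP-D3(BJ)/def2-TZVP: the reaction energy shifts by +6.6 kcal/mol. Over 36 counted steps of this class, the median shift is +7.9 kcal/mol, with eight of ten between +5.9 kcal/mol and +9.0 kcal/mol; this step is among those counted and lies inside that span. For a further step of this class, the estimate of the reaction energy at B3LYP-D3(BJ)/def2-TZVP is the value at B3LYP-D3(BJ)/def2-SVP plus 7.9 kcal/mol, usually to within 2.0 kcal/mol, that span's farthest reach from its median; what the margin covers is the shift's spread among the counted steps, not the error of either level. Applied to this step, the rule turns -19.3 kcal/mol into -11.4 kcal/mol (plus 7.9 kcal/mol); at B3LYP-D3(BJ)/def2-TZVP the calculation gives -12.7 kcal/mol, a gap of 1.3 kcal/mol, inside the margin.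

How often such an estimate holds was counted on some computed cases of the class; for further cases it may hold less often.

On the same geometries the more reliable ωB97M-V/def2-TZVP gives this step a reaction energy of -24.1 kcal/mol.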